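Which groups sit on or next to the reacting atoms of `CC[C:6](=[O:7])/[CH:3]=[C:4](/C)[O:5][C:9](=O)c1c(F)c(F)c(F)c(F)c1F>>CC/[C:6]([O:7][C:9](=O)c1c(F)c(F)c(F)c(F)c1F)=[CH:3]/[C:4](C)=[O:5]`? C6 carries an ethyl group, is double-bonded to O7 and has its third bond to C3. C3 bears one hydrogen atom and is double-bonded to C4. C4 carries a methyl group and is singly bonded to O5. O5 links C4 to C9, the carbonyl carbon of a pentafluorobenzoyl group. C9 holds its own carbonyl oxygen and a benzene ring with a fluorine atom on each of the five remaining ring carbons.

The step drawn here, read from left to right, is a 1,5-shift of an acyl group between the two oxygens of an enol ester of a 1,3-dicarbonyl compound.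

Which oxygens does the acyl group leave and reach? C9 stands on O5 in the reactant and on O7 in the product. O7-C9 forms and O5-C9 breaks. The carbonyl oxygen on C9 and the fluorinated ring stay in place, and neither has a bond that changes.

What changes in the chain between the two oxygens? That chain runs through O7, C6, C3, C4 and O5, five atoms in all. O7-C6 drops to a single bond and C6-C3 rises to a double bond. C3-C4 drops to a single bond and C4-O5 rises to a double bond.

What is new in the product? The acyl group now sits on O7, the enol carbon C6 bears the ethyl group, and C4 is the carbonyl carbon of a methyl ketone. Reactant and product are isomers, and they differ in which end of the chain, the ethyl end or the methyl end, holds the ester.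

Geometries from B3LYP-D3(BJ)/def2-SVP; on them electronic energies in the gas phase, barriers from the reactant at its lowest located minimum. This step's barrier reads 12.9 kcal/mol at B3LYP/def2-SVP and 12.9 kcal/mol at B3LYP-D3(BJ)/def2-SVP, a move by 0.0 kcal/mol. The 160 steps of its class computed alike show -0.1 kcal/mol in the median for that change, eight of ten between -1.7 kcal/mol and +0.3 kcal/mol: this step lies inside that span. Between B3LYP/def2-SVP and B3LYP-D3(BJ)/def2-SVP the class's median move is small, -0.1 kcal/mol: on a next step of this class computed alike it is the allowance that counts: 1.6 kcal/mol around the barrier at B3LYP/def2-SVP with the median added, as in eight of ten or more of these steps. For this step too the sum came within the allowance: 12.8 kcal/mol, 0.1 kcal/mol from its barrier at B3LYP-D3(BJ)/def2-SVP.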